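`C[C@@H:8](c1ncco1)[C:7](=O)[CH:6]=[N+:2]=[N-:4]`

What changes in this diazo ketone as it gives off nitrogen, and what can I carry over to a further step like it?

Start with what sits at the reacting atoms. C7 is a carbonyl carbon with two neighbours besides its oxygen. One is C6, which bears a hydrogen and the diazo group, N2 and N4. The other is C8, a stereocentre that bears a methyl group, a hydrogen and an oxazole ring, attached through the ring carbon between the ring nitrogen and the ring oxygen. The step as drawn is `C[C@@H:8](c1ncco1)[C:7](=O)[CH:6]=[N+:2]=[N-:4]>>C[C@@H:8](c1ncco1)[CH:6]=[C:7]=O.[N:2]#[N:4]`.

The step drawn here, read from left to right, is a Wolff rearrangement.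

On the left stands one molecule, the diazo ketone `C[C@H:8]([C:7](=O)[CH:6]=[N+:2]=[N-:4])c1ncco1`, with a formal positive charge on N2 and a formal negative charge on N4. On the right stand two molecules, the ketene `C[C@H:8]([CH:6]=[C:7]=O)c1ncco1` and dinitrogen `[N:2]#[N:4]`. C8-C6 is the new bond on the product side. C8-C7 and C6-N2 are gone. C7-C6, drawn single on the left, rises to a double bond. N2-N4, drawn double on the left, is the triple bond of dinitrogen. C7 now has two neighbours, C6 and its oxygen, each joined by a double bond.

Each reaction energy is taken between the separate, relaxed molecules of the two sides; one set of geometries, optimised at B3LYP-D3(BJ)/def2-SVP, serves both levels; electronic energies in the gas phase are used throughout. From B3LYP-D3(BJ)/def2-SVP to ωB97M-V/def2-TZVP this step's reaction energy goes from -19.7 kcal/mol to -31.9 kcal/mol, a shift of -12.2 kcal/mol. Over 110 counted steps of this class, the median shift is -11.2 kcal/mol and eight of ten fall between -12.1 kcal/mol and -10.9 kcal/mol; this step is among those counted and lies under that span. With a further step of this class in hand, its reaction energy at B3LYP-D3(BJ)/def2-SVP less 11.2 kcal/mol stands for the one at ωB97M-V/def2-TZVP, usually to within 0.9 kcal/mol, that span's farthest reach from its median; it is the shift's spread that the margin measures: how near either level comes to the true value is another matter. This step by the rule: -19.7 kcal/mol less 11.2 kcal/mol comes to -30.9 kcal/mol; at ωB97M-V/def2-TZVP the calculation gives -31.9 kcal/mol, a gap of 1.0 kcal/mol, outside the margin.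

How often such an estimate holds was counted on some computed cases of the class; for further cases it may hold less often.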